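`[CH:8]#[N+:9][S-:1].C[C:4](C)=[CH:3]c1ccc(Cl)cc1`

How does the barrier of this cycloaddition respond when the group on C3 changes from 4-chlorophenyl to cyanomethyl?

Let us begin with the drawing: `[CH:8]#[N+:9][S-:1].C[C:4](C)=[CH:3]c1ccc(Cl)cc1>>C[C:4]1(C)[CH:8]=[N:9][S:1][C@H:3]1c1ccc(Cl)cc1`. The partner `[CH:8]#[N+:9][S-:1]` brings carbon C8 at one end and sulfur S1 at the other, with N9 between them. On the alkene `C[C:4](C)=[CH:3]c1ccc(Cl)cc1`, C4 carries two methyl groups and C3 carries the 4-chlorophenyl ring along with one hydrogen. The other member uses `C[C:4](C)=[CH:3]CC#N`, where C3 carries a cyanomethyl group at that position and C4 keeps its two methyl groups. C8-C4 forms and S1-C3 forms, C4-C3 drops to a single bond, and C8-N9 drops from a triple to a double bond. The product `C[C:4]1(C)[CH:8]=[N:9][S:1][C@H:3]1c1ccc(Cl)cc1` is a five-membered ring holding sulfur, nitrogen and three carbons. The changed group stands directly on C3, an atom that gains a bond, and nothing else differs between the two reactions.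

From these structures alone, what should the change do? The forecaster reasoned that conjugation between the 4-chlorophenyl ring and the alkene would narrow the orbital gap to the partner. It expected the ring to delocalize the benzylic-type character developing on C3. The forecaster judged that the cyanomethyl group would offer only inductive help from behind its saturated carbon. The forecaster concluded that the 4-chlorophenyl member would have the lower barrier, and it guessed a size for the gap.

Now to the energies: the level is ωB97M-V/def2-TZVP//B3LYP-D3(BJ)/def2-SVP in the gas phase and the energies are given in electronic energy, unless something else is named; a barrier is counted from the separated molecules. On the comparison of the two barriers: the blind forecast that the 4-chlorophenyl member would have the lower barrier does not hold: the barrier in electronic energy above the separated molecules at ωB97M-V/def2-TZVP//B3LYP-D3(BJ)/def2-SVP in the gas phase for the 4-chlorophenyl member, 12.0 kcal/mol, is higher than that for the cyanomethyl member, 10.6 kcal/mol. Stated from one member to the other, the barrier in electronic energy above the separated molecules at ωB97M-V/def2-TZVP//B3LYP-D3(BJ)/def2-SVP in the gas phase of the 4-chlorophenyl member lies 1.4 kcal/mol above that of the cyanomethyl member. The blind forecast of 2.0 kcal/mol for the gap by which the 4-chlorophenyl member would lie below the other, both barriers taken in electronic energy above the separated molecules at ωB97M-V/def2-TZVP//B3LYP-D3(BJ)/def2-SVP in the gas phase, came out 3.4 kcal/mol too large.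

Next come the transition states themselves. The group sits on C3, and the bond to ask about is S1-C3. In the optimised structures, S1-C3 at the transition state of the 4-chlorophenyl member, 2.97 Å, is longer than that bond at the transition state of the cyanomethyl member, 2.83 Å. Then come C8-C4, the other forming bond, and the charges on the atoms that gain bonds. Charges are IAO charges and bond orders are Wiberg bond orders in the IAO basis, at B3LYP-D3(BJ)/def2-SVP. The two members are about the same in the C8-C4 distance, the charge on C8, the charge on S1, the charge on C4 and the charge on C3, all at the transition state. Along the path, the transition state is early in both members. At the product end of the step, the reaction energy in electronic energy between the separate, relaxed molecules of the two sides at ωB97M-V/def2-TZVP//B3LYP-D3(BJ)/def2-SVP in the gas phase for the cyanomethyl member, -52.1 kcal/mol, and that for the 4-chlorophenyl member, -51.3 kcal/mol, are about the same. The level used for the geometries has its own pair of barriers: the barrier in electronic energy above the separated molecules at B3LYP-D3(BJ)/def2-SVP in the gas phase for the cyanomethyl member, 5.8 kcal/mol, and that for the 4-chlorophenyl member, 6.1 kcal/mol, are about the same.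

Does the S1-C3 distance go along with the barrier in this pair?

In this pair the lower barrier in electronic energy above the separated molecules at ωB97M-V/def2-TZVP//B3LYP-D3(BJ)/def2-SVP in the gas phase goes with the shorter S1-C3 distance at the transition state.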